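Study notes, one step: the substrate and the furan. The forecaster could see the structures and the bonds that change, and it could see no number from the calculation. The reaction as drawn: `c12c(cc(c(c1)OC)OC)CN(S(=O)(/[CH:7]=[CH:1]/c1c(n(C)c3ccccc13)-c1ccccc1)=O)CC2.o1[cH:6][cH:3][cH:5][cH:4]1>>c1c(OC)c(cc2c1CN(S(=O)([C@H:7]1[C@H:4]3O[C@H:6]([CH:3]=[CH:5]3)[C@@H:1]1c1c3c(cccc3)n(c1-c1ccccc1)C)=O)CC2)OC`

Read left to right, the step is a Diels-Alder reaction.

Reading the drawing: C1 carries an indole ring system, with a methyl group on its nitrogen and a phenyl group on the carbon next to the attachment. C7 carries the sulfonyl group, and the sulfur is bonded to a ring nitrogen. In the furan, C6 and C4 are the carbons bonded to oxygen, and C3 and C5 lie between them. Two bonds form: C1-C6 and C7-C4. C7-C1 drops to a single bond, as do C6-C3 and C5-C4, and C3-C5 turns into a double bond. In the product the oxygen bridges C6 and C4.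

The forecaster reasoned that furan was a poor diene because the step would sacrifice the stabilisation of its ring. It judged that the sulfonamide would activate the alkene only moderately. The forecaster argued that the indole on C1 would push electron density into the double bond. It reasoned that this conjugation would be lost at the saddle point. It concluded that these effects would raise the barrier.

For the two new bonds, the forecaster reasoned that the indole would stabilise positive charge developing on C1. It expected C7 to carry developing negative charge, stabilised by the sulfonyl group. It concluded that C6 would bond to C1 ahead of the other pair. It expected C7-C4 to be considerably the longer of the two at the saddle point.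

Now the calculation. The origin of coordinates and energies is a neural network potential named OrbMol v2. The potential was fitted to ωB97M-V in def2-TZVPD. Geometries and energies both include a correction from a small network taught on similar steps at the potential's target DFT level. The measure is gas-phase electronic energy, from the complex of both partners.

The step comes out with an activation barrier of 27.7 kcal/mol. The blind forecast of 27.0 kcal/mol for the barrier came out 0.7 kcal/mol too low. For the overall energy change the computation gives an energy change of -5.6 kcal/mol, from start to end of the path. One arrangement and conformer of the partners was followed, and a lower one is not ruled out.

Next, the electrons and bonds at the transition state. GFN2-xTB provided the Wiberg bond orders and the charges. Between the two molecules, the substrate has taken up electron density at the transition state, and the furan has given up electron density at the saddle point. The two forming bonds show a bond order of 0.34 for C1-C6 in the transition structure and a bond order of 0.34 for C7-C4. The old alkene bond has a bond order of 1.44 for C7-C1. Around the furan ring there is a bond order of 1.32 for C6-C3, a bond order of 1.53 for C3-C5 and a bond order of 1.32 for C5-C4.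

Last come the distances. The product side has C1-C6 at 1.57 Å in the path's last minimum and C7-C4 measuring 1.57 Å in the path's last minimum. The optimised transition state has C1-C6 at 2.11 Å. The guess of 2.03 Å for C1-C6 lay 0.08 Å too short. The other forming bond comes with C7-C4 measuring 2.16 Å at the saddle. The guess of 2.48 Å for C7-C4 turned out 0.32 Å too long. The sulfonyl group on the alkene lies away from the diene (exo), and the other approach is not told here.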